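What barrier does the step `COC(=O)C[N:1]=[N+:6]=[N-:2].FC(F)(F)C[C:5]#[CH:4]>>COC(=O)C[n:1]1[n:6][n:2][cH:4][c:5]1CC(F)(F)F` have, what does its transition state look like, and how does a forecast from the structures alone compare with the calculation?

The forecaster could see the two structures, the bonds that change, the level and the medium, and it could see no number of the calculation: no energy, no distance, no bond order and no charge. The step drawn here, read from left to right, is a 1,3-dipolar cycloaddition of an azide to an alkyne. Partner A is `COC(=O)C[N:1]=[N+:6]=[N-:2]`, which bears N1, N2 and N6, and partner B is `[CH:4]#[C:5]CC(F)(F)F`, which bears C4 and C5.

Read off the drawing, partner A carries a methyl ester whose methylene end is joined to N1, and N6 stands between N1 and N2 in the azide chain. Partner B ends in the terminal carbon C4, which bears a hydrogen, and its internal carbon C5 bears a methylene joined to the trifluoromethyl group. Two bonds form, N1-C5 and N2-C4, and they close a five-membered ring of N1, N6, N2, C4 and C5. C5-C4 is a triple bond in partner B and a ring bond in the product. The ester group and the trifluoromethyl group take no part in the drawn bond changes. In the product, the ester side chain on N1 and the trifluoroethyl group on C5 stand on neighbouring ring atoms.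

The forecaster reasoned that neither substituent would be conjugated with the reacting atoms, so that each would act only inductively. It reasoned that the trifluoromethyl group would pull electron density out of the alkyne, and that the ester would leave the azide slightly poorer in electrons. It expected the pull on the alkyne to help the nucleophilic end of the azide engage it. The forecaster judged that neither effect would be large. It expected the neighbouring side chains to nudge the barrier slightly upward.

For the geometry, the forecaster thought that C4 would be the more accessible and more nucleophilic end of the alkyne, and that N2 would be the more electrophilic end of the azide. It expected N2-C4 to be the shorter distance at the transition state, and it expected N1-C5 between the more hindered partners to be the longer one. The forecaster concluded that both distances would be far from final ring bonds yet inside van der Waals contact, and that the transition state would stand at a central position on the path.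

Now to the calculation, beginning with the energies. Unless something else is named, barriers are counted from the separated molecules and given in electronic energy, in the gas phase, at ωB97M-V/def2-TZVP//B3LYP-D3(BJ)/def2-SVP. The saddle point carries a single imaginary frequency of 443i cm-1. The path has a single stage. For the step as a whole, the calculation finds a -76.5 kcal/mol reaction energy between the separate, relaxed molecules of the two sides, in electronic energy at ωB97M-V/def2-TZVP//B3LYP-D3(BJ)/def2-SVP in the gas phase. The way to the saddle point passes over a barrier that comes to 19.3 kcal/mol above the separated molecules, in electronic energy at ωB97M-V/def2-TZVP//B3LYP-D3(BJ)/def2-SVP in the gas phase. The blind forecast of 26.0 kcal/mol for the barrier in electronic energy above the separated molecules at ωB97M-V/def2-TZVP//B3LYP-D3(BJ)/def2-SVP in the gas phase lies 6.7 kcal/mol over the calculated value.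

Next come the two forming bonds. The optimised structure has an N2-C4 distance of 2.15 Å at the transition state. The forecast of 2.15 Å for N2-C4 is exactly the calculated value and counts as a hit. The other forming bond comes out with an N1-C5 distance of 2.22 Å. The forecast of 2.30 Å for N1-C5 is 0.08 Å longer than the calculated value and counts as a hit. N2-C4 at the transition state, 2.15 Å, is shorter than N1-C5, 2.22 Å. Of the stretching of the two forming bonds in the imaginary mode, N2-C4 makes up 60%. The path ends with an N1-C5 distance of 1.37 Å at the product end of the path and an N2-C4 distance of 1.36 Å.

The electronic picture of the saddle point comes next. Charges are IAO charges and bond orders are Wiberg bond orders in the IAO basis, at B3LYP-D3(BJ)/def2-SVP. The new bonds stand at N1-C5 with a bond order of 0.26 at the transition state and N2-C4 with a bond order of 0.31. Within the partners, the calculation has N1-N6 with a bond order of 1.45, N6-N2 with a bond order of 2.13 and C5-C4 with a bond order of 2.54. The two partners carry a net charge of 0.00 e on partner A at the transition state and a net charge of 0.00 e on partner B at the transition state.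

There remains the place of the saddle point along the path. N1-C5 has covered 21% of the way to its product bond order at the transition state, and N2-C4 has covered 23% of the way to its product bond order. At the transition state, N2-C4 and N1-C5 are about equally far along. On average the two forming bonds stand at 22% of their change in bond order at the transition state. On the position along the path: the blind forecast that the transition state would be central does not hold: the saddle point is early.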